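Start with what sits on the reacting ends of the two molecules. The first partner is `CC(C)[C:4]#[N+:1][O-:8]`, a nitrile oxide: C4 carries an isopropyl group and is joined to N1, N1 has the formal plus charge, and O8 at the far end has the formal minus charge. The second partner is `CCO[C:3]#[CH:6]`, a terminal alkyne: C3 carries an ethoxy group through its oxygen, and C6 carries a hydrogen and nothing else. Each molecule has one substituted carbon at a reacting end, and the two molecules can meet in two ways.

Both ways close a ring of five atoms out of C3, C4, N1, O8 and C6. In the substituted carbon at carbon path, `CC(C)[C:4]#[N+:1][O-:8].CCO[C:3]#[CH:6]>>CCO[c:3]1[c:4](C(C)C)[n:1][o:8][cH:6]1`, C4-C3 forms and O8-C6 forms. That puts the ethoxy and isopropyl groups on neighbouring ring carbons in `CCO[c:3]1[cH:6][o:8][n:1][c:4]1C(C)C`, with the hydrogen-bearing C6 beside O8. In the substituted carbon at oxygen path, `CC(C)[C:4]#[N+:1][O-:8].CCO[C:3]#[CH:6]>>CCO[c:3]1[o:8][n:1][c:4](C(C)C)[cH:6]1`, C4-C6 forms and O8-C3 forms. That gives `CCO[c:3]1[cH:6][c:4](C(C)C)[n:1][o:8]1`, where the ethoxy group sits on the ring carbon next to O8 and the isopropyl group on the ring carbon next to N1.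

The forecaster reasoned that the ethoxy oxygen would feed its lone pair into the triple bond. It reasoned that this would leave the largest lobe of the filled alkyne orbital on C6. It reasoned that the empty orbital of the nitrile oxide would be largest on C4. The best overlap should then join C4 to C6 and leave O8 to close onto C3. The forecaster argued that the other pairing would force the two substituted ends into one new bond. The pairing of C4 with C6 should instead set the isopropyl end against the bare hydrogen end. The forecaster expected that both effects would push the same way. The forecaster expected that the substituted carbon at oxygen path would have the lower barrier, and it guessed a figure for the gap.

Unless the sentence names something else, read every energy as electronic energy at ωB97M-V/def2-TZVP on geometries from B3LYP-D3(BJ)/def2-SVP in the gas phase and every barrier as measured from the separated molecules. The blind forecast that the substituted carbon at oxygen path would have the lower barrier holds: the barrier in electronic energy above the separated molecules at ωB97M-V/def2-TZVP//B3LYP-D3(BJ)/def2-SVP in the gas phase on the substituted carbon at carbon path, 14.8 kcal/mol, is higher than that on the substituted carbon at oxygen path, 12.8 kcal/mol. As for the size of the gap, the blind forecast of 5.0 kcal/mol for the gap by which the substituted carbon at oxygen path would lie below the other, both barriers taken in electronic energy above the separated molecules at ωB97M-V/def2-TZVP//B3LYP-D3(BJ)/def2-SVP in the gas phase, came out 3.0 kcal/mol too large. The substituted carbon at oxygen path is favoured over the substituted carbon at carbon path, of the paths computed, and the barrier in electronic energy above the separated molecules at ωB97M-V/def2-TZVP//B3LYP-D3(BJ)/def2-SVP in the gas phase of the substituted carbon at carbon path lies 2.0 kcal/mol above that of the substituted carbon at oxygen path. A second pair of barriers belongs here: the barrier in electronic energy above the separated molecules at B3LYP-D3(BJ)/def2-SVP in the gas phase on the substituted carbon at oxygen path, 7.0 kcal/mol, is lower than that on the substituted carbon at carbon path, 10.0 kcal/mol. Next, the products. The reaction energy in electronic energy between the separate, relaxed molecules of the two sides at ωB97M-V/def2-TZVP//B3LYP-D3(BJ)/def2-SVP in the gas phase on the substituted carbon at oxygen path, -94.0 kcal/mol, is lower than that on the substituted carbon at carbon path, -87.3 kcal/mol.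

Now to the two transition states, where the reacting atoms form a ring of five atoms on each path. The bond orders are of Wiberg's kind, in the IAO basis and the charges are IAO charges, at B3LYP-D3(BJ)/def2-SVP. The transition state is early in both paths, and the two paths are about the same in the mean share of their change in bond order that the two forming bonds have made and the charge on C4, all at the transition state.

The two structures part on a few other figures. The synchronicity at the transition state of the substituted carbon at carbon path, 0.88, is larger than that at the transition state of the substituted carbon at oxygen path, 0.66. Now the two alkyne carbons. The substituted carbon at oxygen path shows C6 with a charge of -0.34 e at the transition state of the substituted carbon at oxygen path and C3 with a charge of 0.19 e. The substituted carbon at carbon path shows C6 with a charge of -0.29 e at the transition state of the substituted carbon at carbon path and C3 with a charge of 0.11 e. Then the oxygen of the first partner: the charge on O8 at the transition state of the substituted carbon at carbon path, -0.32 e, is more positive than that at the transition state of the substituted carbon at oxygen path, -0.40 e. Does the charge on O8 at the transition state go with the barrier here?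

In this pair the lower barrier in electronic energy above the separated molecules at ωB97M-V/def2-TZVP//B3LYP-D3(BJ)/def2-SVP in the gas phase goes with the more negative charge on O8 at the transition state.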